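Let us start with what is on the board. We have two dienes, `[CH2:1]=[CH:9][C:3](=[CH2:7])C(F)(F)F` and `[CH2:1]=[CH:9][C:3](=[CH2:7])OC`, and each meets the same quinone, `O=C1[CH:8]=[CH:6]C(=O)C(Br)=C1`. The one change is the group on C3: trifluoromethyl in one member, methoxy in the other. C3 makes no new bond to the quinone, but it stands right next to C7, which does. At the other end of the diene sits C1, with C9 between it and C3. Two bonds form, C1-C8 and C7-C6, and the reacting atoms make a ring of six atoms in an exo transition state. The bromine stands on the other double bond of the quinone, on neither C6 nor C8.

The forecaster judged the quinone to be a strongly electron-poor partner. It reasoned that the oxygen lone pair in the methoxy member would feed density into the diene. The forecaster argued that the trifluoromethyl group would draw density out of the diene and leave both partners electron-poor. The forecaster concluded that the methoxy member should have the lower barrier, and it guessed a size for the gap as well.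

The level is ωB97M-V/def2-TZVP//B3LYP-D3(BJ)/def2-SVP in the gas phase and the energies are given in electronic energy, unless something else is named; a barrier is counted from the separated molecules. As for the ordering of the pair, the blind forecast that the methoxy member would have the lower barrier does not hold: the barrier in electronic energy above the separated molecules at ωB97M-V/def2-TZVP//B3LYP-D3(BJ)/def2-SVP in the gas phase for the methoxy member, 16.5 kcal/mol, is higher than that for the trifluoromethyl member, 14.9 kcal/mol. The blind forecast of 5.0 kcal/mol for the gap by which the methoxy member would lie below the other, both barriers taken in electronic energy above the separated molecules at ωB97M-V/def2-TZVP//B3LYP-D3(BJ)/def2-SVP in the gas phase, came out 6.6 kcal/mol too large. Read from one member to the other, the barrier in electronic energy above the separated molecules at ωB97M-V/def2-TZVP//B3LYP-D3(BJ)/def2-SVP in the gas phase of the trifluoromethyl member lies 1.6 kcal/mol below that of the methoxy member.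

For the two transition states we use one convention: charges are IAO charges and bond orders are Wiberg bond orders in the IAO basis, at B3LYP-D3(BJ)/def2-SVP. The transition state is early in both members. C7 stands next to C3. The bond to ask about now is C7-C6. C7-C6 at the transition state of the methoxy member, 2.18 Å, is shorter than that bond at the transition state of the trifluoromethyl member, 2.25 Å. Then comes the other new bond, C1-C8, along with the atoms C1 and C6: the two members are about the same in the C1-C8 distance, the charge on C1 and the charge on C6, all at the transition state. We turn to the charges on C7 and C8. The charge on C7 at the transition state of the methoxy member, -0.31 e, is more negative than that at the transition state of the trifluoromethyl member, -0.22 e, and the charge on C8 at the transition state of the methoxy member, -0.20 e, is more negative than that at the transition state of the trifluoromethyl member, -0.17 e.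

How evenly do the two new bonds come in within each member? C7-C6 and C1-C8 are about equally far along at the transition state of the trifluoromethyl member. Turning to the methoxy member, C1-C8 at the transition state of the methoxy member, 2.27 Å, is longer than C7-C6, 2.18 Å.

Now we go to the end of the step, where the two products stand. The reaction energy in electronic energy between the separate, relaxed molecules of the two sides at ωB97M-V/def2-TZVP//B3LYP-D3(BJ)/def2-SVP in the gas phase for the methoxy member, -45.6 kcal/mol, is higher than that for the trifluoromethyl member, -47.9 kcal/mol.

Does the C7-C6 distance at the transition state go along with the barrier here?

In this pair the lower barrier in electronic energy above the separated molecules at ωB97M-V/def2-TZVP//B3LYP-D3(BJ)/def2-SVP in the gas phase goes with the longer C7-C6 distance at the transition state.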